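`CC(C)/[CH:3]=[S+:5]/[O-:9].C[C:1](C(F)F)=[CH2:6]>>CC(C)[C@@H:3]1[S:5][O:9][C@:1](C)(C(F)F)[CH2:6]1`

`CC(C)/[CH:3]=[S+:5]/[O-:9].CC[C:1](C)=[CH2:6]>>CC[C@@:1]1(C)[O:9][S:5][C@@H:3](C(C)C)[CH2:6]1`

The two reactions drawn here belong to one class: read from left to right, each is a 1,3-dipolar cycloaddition of a sulfine (a thiocarbonyl oxide) to an alkene.

Both reactions start from the same sulfine, in which C3 carries an isopropyl group and one hydrogen and is double-bonded to S5; S5 bears a formal positive charge and is singly bonded to O9, which bears a formal negative charge. The alkene partner also shares its frame: a terminal methylene carbon, C6, is double-bonded to C1, and C1 carries a methyl group. Two bonds form in each reaction: C3-C6 joins the sulfine carbon to the methylene end, and O9-C1 joins the oxygen to the substituted alkene carbon. C3-S5 drops to a single bond, and C6-C1 drops to a single bond. The one group that is changed is the other substituent on C1: a difluoromethyl group in the difluoromethyl member, an ethyl group in the ethyl member. It sits directly on C1, an atom of the alkene double bond that receives the new bond to O9. Each product is a neutral saturated ring of five atoms, in the sequence C3, S5, O9, C1, C6. C3 retains the isopropyl group, C6 is a methylene, and C1 holds the oxygen, the methyl group and the changed group.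

Both members' barriers are counted from the separated molecules; which barrier is the lower is said only for gaps over 1.0 kcal/mol; all barriers here come from one level, B3LYP-D3(BJ)/def2-SVP, in the gas phase; both kinds of energy are computed on one set of geometries, optimised at B3LYP-D3(BJ)/def2-SVP, with the harmonic frequencies from there; 298.15 K and 1 atm, ideal gas, are the conditions of the free energies; at the saddle point the two molecules move as one: of two molecules' translation and rotation only one molecule's is left, and the free energy counts that loss where the electronic energy does not. In electronic energy the calculation gives 5.2 kcal/mol for the difluoromethyl member and 6.4 kcal/mol for the ethyl member; the gap is 1.2 kcal/mol, and the lower barrier is the difluoromethyl member's. In free energy the barrier is 19.8 kcal/mol for the difluoromethyl member and 20.5 kcal/mol for the ethyl member: 0.7 kcal/mol apart, and so too close to call. The barriers move by +14.6 kcal/mol for the difluoromethyl member and by +14.1 kcal/mol for the ethyl member between electronic energy and free energy; the ethyl member's barrier less the difluoromethyl member's makes a gap of +1.2 kcal/mol before the change and of +0.7 kcal/mol after, a move of 0.5 kcal/mol. Over 436 counted pairs, made of 356 reactions of this class, the median size of a barrier's move is 14.8 kcal/mol, that of a gap's move 0.4 kcal/mol; 0.8 kcal/mol or less is the move of eight gaps in ten; among the 297 pairs with a called gap in electronic energy the order is the same in free energy for 245, the other way round for none and too close to call for 52; this pair is among those counted. When a further pair of the class is taken up, the gap in free energy is estimated as the gap in electronic energy, plus or minus 0.8 kcal/mol in eight cases of ten; the barriers themselves move at least twice as far: 14.8 kcal/mol in the median against 0.4 kcal/mol; these numbers leave aside how near the harmonic treatment comes to the truth. The gap of this pair moves by 0.5 kcal/mol, which lies within the 0.8 kcal/mol that covers eight cases of ten; the difluoromethyl member has the lower barrier in electronic energy; in free energy the two are too close to call.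

How often such an estimate holds was counted on some computed cases of the class; for further cases it may hold less often.

Oxidised sulfur needs a larger basis than def2-SVP. Outside that comparison, on the same geometries, the more reliable ωB97M-V/def2-TZVP gives electronic barriers of 16.9 kcal/mol for the difluoromethyl member and 17.0 kcal/mol for the ethyl member. By those values the two barriers are too close to rank.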